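The forecaster thought at once of a ring opening on seeing `[H]/N=C(/C)[C:3]1(C)[CH2:8][C:9](O)=[N:2]1` next to `[H]/N=C(C)\[C:3](C)=[N:2]\[C:9](=[CH2:8])O`. The starting material is a ring of four atoms: N2, C3, C8 and C9. C3 carries a methyl group and the side chain with the pendant imine. C9 carries the hydroxyl group and is drawn with a double bond to N2. C8 is the methylene corner between C3 and C9. In the open chain the ring has gone.

What must happen can be read off the drawings. C3-C8 breaks. C3-N2 rises to a double bond. C9-N2 drops to a single bond. C9-C8 rises to a double bond, so that C8 ends up as the terminal methylene of an enol unit. Written with labels, the step is `[H]/N=C(/C)[C:3]1(C)[N:2]=[C:9](O)[CH2:8]1>>[H]/N=C(C)\[C:3](C)=[N:2]\[C:9](O)=[CH2:8]`.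

The forecaster pictured this as a pericyclic opening involving four electrons, the nitrogen relative of the opening of a cyclobutene. It reasoned that the ring nitrogen should make the climb easier than in an all-carbon ring, since the breaking bond could take on polar character. The forecaster argued that the hydroxyl oxygen would feed electron density into the forming enol. It thought that the substituents on C3 would help as well, since the fragment left there should be stabilised by conjugation. Against that, the forecaster judged that the twisting motion of the opening would cost something. From this balance it expected a barrier somewhat below that of a plain cyclobutene opening. For the geometry, the forecaster expected the breaking bond to be clearly stretched and the new pi bonds to be only partly made. The saddle point should then sit near the middle of the path, and the forecaster called it central.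

Now to the calculation, geometry before energy. On the course of the opening, the path has a single stage. The ring bond starts out with C3-C8 at 1.57 Å at the reactant end of the path, and the calculation then finds C3-C8 at 2.22 Å at the transition state. For the electronic side a convention is needed: bond orders are Wiberg bond orders in the IAO basis and charges are IAO charges, at B3LYP-D3(BJ)/def2-SVP. The calculation gives a C3-C8 bond order of 0.47 at the transition state, and C3-C8 has made 53% of its change in bond order. Around the rest of the ring it gives a C3-N2 bond order of 1.28 and a C9-C8 bond order of 1.28. The old imine bond shows a C9-N2 bond order of 1.47.

The charges at the two ends of the breaking bond speak to its polar character. For the methylene corner the calculation gives a charge of -0.32 e on C8 at the reactant end of the path and a charge of -0.44 e on C8 at the transition state. For the quaternary carbon it gives a charge of 0.13 e on C3 at the reactant end of the path and a charge of 0.19 e on C3 at the transition state.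

How high is the climb? For the energies, the level is ωB97M-V/def2-TZVP//B3LYP-D3(BJ)/def2-SVP in the gas phase and the energies are given in electronic energy, unless something else is named; a barrier is counted from the minimum at the reactant end of the path. The calculation gives a barrier of 38.8 kcal/mol in electronic energy above the minimum at the reactant end of the path at ωB97M-V/def2-TZVP//B3LYP-D3(BJ)/def2-SVP in the gas phase. Across the methods used, the same saddle point gives a barrier in electronic energy above the minimum at the reactant end of the path in the gas phase of 33.3 kcal/mol at B3LYP-D3(BJ)/def2-SVP, 38.6 kcal/mol at M06-2X/def2-TZVP and 38.8 kcal/mol at ωB97M-V/def2-TZVP. For the open chain against the ring the calculation gives a reaction energy of 4.5 kcal/mol in electronic energy between the minima at the two ends of the path at ωB97M-V/def2-TZVP//B3LYP-D3(BJ)/def2-SVP in the gas phase.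

That leaves the three items to be settled one by one. On the height of the climb: the blind forecast of 27.0 kcal/mol for the barrier in electronic energy above the minimum at the reactant end of the path at ωB97M-V/def2-TZVP//B3LYP-D3(BJ)/def2-SVP in the gas phase came out 11.8 kcal/mol too low. On the length of the breaking bond: the blind forecast of 2.12 Å for C3-C8 at the transition state came out 0.10 Å too short, which counts as a hit. On the place of the saddle point along the path: the blind forecast that the transition state would be central holds: the transition state is central.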